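`c1ccc([C:5]#[N+:4][S-:8])cc1.COC(=O)O[CH:7]=[CH2:6]`

Reading the drawing first. On the nitrile sulfide, C5 carries the phenyl ring and is joined to N4, and N4 is joined to S8, the end atom of the three-atom chain; N4 has the formal plus charge, S8 the formal minus. On the alkene, C7 carries one hydrogen and the oxygen of the methyl carbonate group, and C6 is a bare methylene end. The reaction as drawn: `c1ccc([C:5]#[N+:4][S-:8])cc1.COC(=O)O[CH:7]=[CH2:6]>>COC(=O)O[C@@H:7]1[C:5](c2ccccc2)=[N:4][S:8][CH2:6]1`.

The step drawn here, read from left to right, is a 1,3-dipolar cycloaddition of a nitrile sulfide to an alkene.

C5-C7 forms and S8-C6 forms: two new bonds, and a five-membered ring closes with C7, C5, N4, S8 and C6 in it. C7-C6 drops to a single bond. C5-N4, drawn triple in the reactant, is drawn double in the ring. The phenyl ring stays on C5 and the carbonate group stays on C7.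

The saddle point and the minima on both sides were optimised once, at B3LYP-D3(BJ)/def2-SVP in the gas phase; every other level here is a single point on those geometries. How far does the barrier differ from the geometry's own level to each of the others? How high is it at each one? And where does the reaction energy come out? Here the level is B3LYP-D3(BJ)/def2-SVP in the gas phase, energies are told in electronic energy and a barrier is measured from the separated molecules, save where something else is named.

Start with the two levels that share one basis set. Set against B3LYP-D3(BJ)/def2-SVP, B3LYP/6-31G(d)//B3LYP-D3(BJ)/def2-SVP raises the barrier, counted from the separated molecules, by 12.0 kcal/mol; both barriers are in electronic energy in the gas phase. For its partner on that basis set, set against B3LYP-D3(BJ)/def2-SVP, B3LYP-D3(BJ)/6-31G(d)//B3LYP-D3(BJ)/def2-SVP moves the barrier, counted from the separated molecules, by 0.1 kcal/mol: the two values count as about the same; both barriers are in electronic energy in the gas phase.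

Two further levels share another basis set, each with a functional of its own. For the one, set against B3LYP-D3(BJ)/def2-SVP, PBE0-D3(BJ)/def2-TZVP//B3LYP-D3(BJ)/def2-SVP raises the barrier, counted from the separated molecules, by 2.1 kcal/mol; both barriers are in electronic energy in the gas phase. For the other, set against B3LYP-D3(BJ)/def2-SVP, ωB97M-V/def2-TZVP//B3LYP-D3(BJ)/def2-SVP raises the barrier, counted from the separated molecules, by 4.3 kcal/mol; both barriers are in electronic energy in the gas phase. The remaining level has a basis set to itself, and here set against B3LYP-D3(BJ)/def2-SVP, ωB97X-D/6-311+G(d,p)//B3LYP-D3(BJ)/def2-SVP raises the barrier, counted from the separated molecules, by 5.4 kcal/mol; both barriers are in electronic energy in the gas phase.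

Now the barriers themselves, in the same order of levels, with the geometry's own level at the head.

The barrier in electronic energy above the separated molecules in the gas phase, always with the saddle point and the minima on both sides as optimised at B3LYP-D3(BJ)/def2-SVP, comes to 6.0 kcal/mol at B3LYP-D3(BJ)/def2-SVP, 18.0 kcal/mol at B3LYP/6-31G(d), 6.1 kcal/mol at B3LYP-D3(BJ)/6-31G(d), 8.1 kcal/mol at PBE0-D3(BJ)/def2-TZVP, 10.3 kcal/mol at ωB97M-V/def2-TZVP and 11.4 kcal/mol at ωB97X-D/6-311+G(d,p).

Then the other end of the path: where does the ring product lie at each level? The geometry's own level places it at a reaction energy of -43.2 kcal/mol at B3LYP-D3(BJ)/def2-SVP in the gas phase, in electronic energy, between the separate, relaxed molecules of the two sides. The pair on the shared basis set comes next, with a reaction energy of -35.3 kcal/mol at B3LYP/6-31G(d)//B3LYP-D3(BJ)/def2-SVP in the gas phase, in electronic energy, between the separate, relaxed molecules of the two sides. Its partner stands at a reaction energy of -44.5 kcal/mol at B3LYP-D3(BJ)/6-31G(d)//B3LYP-D3(BJ)/def2-SVP in the gas phase, in electronic energy, between the separate, relaxed molecules of the two sides. The calculation then arrives at a reaction energy of -50.1 kcal/mol at PBE0-D3(BJ)/def2-TZVP//B3LYP-D3(BJ)/def2-SVP in the gas phase, in electronic energy, between the separate, relaxed molecules of the two sides. Beside it stands a reaction energy of -50.7 kcal/mol at ωB97M-V/def2-TZVP//B3LYP-D3(BJ)/def2-SVP in the gas phase, in electronic energy, between the separate, relaxed molecules of the two sides. The remaining level closes the row with a reaction energy of -47.5 kcal/mol at ωB97X-D/6-311+G(d,p)//B3LYP-D3(BJ)/def2-SVP in the gas phase, in electronic energy, between the separate, relaxed molecules of the two sides.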